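Begin with what you can read off the drawing, group by group: `C/[N:6]=[C:8](\C)[O:1][C:7](=O)c1ccoc1>>C[N:6]([C:8](C)=[O:1])[C:7](=O)c1ccoc1`. As drawn, from left to right, this step is a Mumm rearrangement.

What do you see at the reacting atoms of the reactant? The chain runs N6, C8, O1, C7, with a double bond between N6 and C8 and single bonds onward. N6 carries a methyl group beside C8. C8 carries a methyl group too, and O1 links it to C7. C7 is an acyl carbon: it bears a carbonyl oxygen, drawn the same on both sides of the reaction, and a furan ring. Where does that ring attach? At a ring carbon one atom removed from the ring oxygen. The ring has five atoms, four carbons and one oxygen, and none of them is a reacting atom. Now look at the stereo marks on the double bond: the two methyl groups stand on the same side of it, and O1 stands on the side opposite the methyl group on N6. The reactant is an isoimide, with C8 and C7 joined through O1.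

Which bonds change? The new bond N6-C7 forms, and O1-C7 breaks, so the acyl group with its furan ring passes from O1 to N6. C8-O1 rises to a double bond, and C8-N6 drops to a single bond. What is new in the product? It is an imide: N6 now bears three carbons, the methyl carbon, C8 and C7, and O1 is the carbonyl oxygen of C8.

Counted from the reactant at its lowest located minimum: electronic energies, gas phase, geometries from B3LYP-D3(BJ)/def2-SVP throughout. Between B3LYP/def2-SVP and B3LYP-D3(BJ)/def2-SVP this step's barrier moves by -1.0 kcal/mol: from 22.7 kcal/mol to 21.7 kcal/mol. The class's own record, 110 steps computed alike: a median move of -1.0 kcal/mol, eight of ten from -2.0 kcal/mol to +0.3 kcal/mol: this step lies inside that span. For a next step of this class computed alike: add the class's median to the barrier at B3LYP/def2-SVP and allow for 1.3 kcal/mol: in eight of ten or more of these steps the sum lay that near the barrier at B3LYP-D3(BJ)/def2-SVP. For this step the sum is 21.7 kcal/mol and the barrier at B3LYP-D3(BJ)/def2-SVP 21.7 kcal/mol: 0.0 kcal/mol apart, within the allowance; without the median added the miss is 1.0 kcal/mol; this step is itself among the 110 steps counted.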